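`CC(C)[C:5]1=[CH:6][C:3](=O)[C@@H:7]1F`

What does exchanging the isopropyl group on C5 for a 4-pyridyl group do to the barrier of the ring opening of a fluorocyclobutenone to a vinylketene, and what does it do to the transition state?

Both reactants, `CC(C)[C:5]1=[CH:6][C:3](=O)[C@@H:7]1F` and `O=[C:3]1[CH:6]=[C:5](c2ccncc2)[C@@H:7]1F`, are four-membered rings. In each, C3 bears the carbonyl oxygen, C6 a hydrogen, and C7 a hydrogen and the fluorine. They differ on C5 alone, which carries the isopropyl group in one and the 4-pyridyl ring in the other. The opening breaks C3-C7. C3-C6 rises to a double bond, C5-C7 rises to a double bond, and C6-C5 drops to a single bond. The changed group therefore sits on a reacting atom, and that atom is bonded to C7, one end of the breaking bond.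

The forecaster reasoned that the electrons of the breaking bond would feed into the pi system running through C5. A group on C5 that could accept and spread that density should lower the barrier. The isopropyl group was expected to do nothing to spread those electrons, and the 4-pyridyl ring should stabilize the opening ring by its direct conjugation to C5. The forecaster expected the 4-pyridyl member to have the lower barrier. It reasoned that only the stabilization added to the conjugation of the reactant would count toward the gap.

Energies are given in electronic energy at ωB97M-V/def2-TZVP//B3LYP-D3(BJ)/def2-SVP in the gas phase, unless something else is named, and a barrier is counted from the reactant at its lowest located minimum. The blind forecast that the 4-pyridyl member would have the lower barrier holds: the barrier in electronic energy above the reactant at its lowest located minimum at ωB97M-V/def2-TZVP//B3LYP-D3(BJ)/def2-SVP in the gas phase for the 4-pyridyl member, 36.9 kcal/mol, is lower than that for the isopropyl member, 38.5 kcal/mol. Set member against member, the barrier in electronic energy above the reactant at its lowest located minimum at ωB97M-V/def2-TZVP//B3LYP-D3(BJ)/def2-SVP in the gas phase of the isopropyl member lies 1.6 kcal/mol above that of the 4-pyridyl member. Concerning the size of that gap, the blind forecast of 1.5 kcal/mol for the gap by which the 4-pyridyl member would lie below the other, both barriers taken in electronic energy above the reactant at its lowest located minimum at ωB97M-V/def2-TZVP//B3LYP-D3(BJ)/def2-SVP in the gas phase, came out 0.1 kcal/mol too small, which counts as a hit.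

The next question concerns the transition states, and the place to begin is the breaking bond C3-C7, with its two end atoms. By bond order is meant the Wiberg bond order in the IAO basis, by charge the IAO charge, at B3LYP-D3(BJ)/def2-SVP. The two members are about the same in the charge on C3 and the charge on C7, all at the transition state.

How far along the path does each saddle point lie? The transition state is central in both members.

The step ends at the open vinylketene, `CC(C)/C(C=C=O)=C/F` in one member and `O=C=C/C(=C\F)c1ccncc1` in the other. The reaction energy in electronic energy between the separate, relaxed molecules of the two sides at ωB97M-V/def2-TZVP//B3LYP-D3(BJ)/def2-SVP in the gas phase for the 4-pyridyl member, -1.3 kcal/mol, and that for the isopropyl member, -0.6 kcal/mol, are about the same.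

The final comparison returns to the barriers: the barrier in electronic energy above the reactant at its lowest located minimum at B3LYP-D3(BJ)/def2-SVP in the gas phase for the isopropyl member, 35.7 kcal/mol, is higher than that for the 4-pyridyl member, 33.8 kcal/mol.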